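`Cl/[CH:7]=[CH:3]/[CH:2]=[CH2:6].COC(=O)[CH:4]=[CH2:8]`

What can be said before any energy is known? Only what the drawings hold. Every member joins a butadiene that carries one group at a terminal carbon with the acrylate `[CH2:8]=[CH:4]C(=O)OC`. On the acrylate, C4 bears the ester group and C8 is a methylene end. On the diene, C6 is a methylene end and C7 bears the group that varies. The whole reaction, written out for the chloro member, is `Cl/[CH:7]=[CH:3]/[CH:2]=[CH2:6].COC(=O)[CH:4]=[CH2:8]>>COC(=O)[C@@H:4]1[C@H:7](Cl)[CH:3]=[CH:2][CH2:6][CH2:8]1`. Two bonds form, C6-C8 and C7-C4, and the reacting atoms make a ring of six atoms at the transition state. In the same step C2-C3 rises to a double bond, and C3-C7, C6-C2 and C8-C4 each drop to a single bond. So the varying group stands directly on a carbon of a forming bond, and it ends up on the ring carbon beside the ester-bearing C4.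

What differs, then, is the atom that C7 holds. The chloro member, `[CH2:6]=[CH:2]/[CH:3]=[CH:7]/Cl`, has chlorine there. The cyano member, `[CH2:6]=[CH:2]/[CH:3]=[CH:7]/C#N`, has the nitrile carbon. The acetoxy member, `[CH2:6]=[CH:2]/[CH:3]=[CH:7]/OC(C)=O`, has an oxygen that leads on to a carbonyl carbon. The methyl member, `[CH2:6]=[CH:2]/[CH:3]=[CH:7]/C`, has carbon again. The methoxy member, `[CH2:6]=[CH:2]/[CH:3]=[CH:7]/OC`, has an oxygen that leads on to a methyl carbon. The methylthio member, `[CH2:6]=[CH:2]/[CH:3]=[CH:7]/SC`, has sulfur. That makes two members with oxygen on C7, two with carbon, one with chlorine and one with sulfur.

What would a reader of these drawings look for? The forecaster reasoned that the ester group leaves the acrylate electron poor. It reasoned that the barrier should fall as the diene becomes a better electron donor at C7. It expected the barrier to rise where the group pulls electron density out of the diene. The forecaster expected the methylthio member to have the lowest barrier of the six, with a large, polarizable sulfur and a high-lying lone pair. The methoxy member should come next through its oxygen lone pair. The methyl group should sit in the middle as a weak donor. The forecaster argued that the acetoxy oxygen shares its lone pair with the acetyl carbonyl, and that this member would stand above the methyl one. The forecaster judged that chlorine withdraws on balance, and that its barrier would come next. The cyano group should weaken the diene as a donor and give the highest barrier of all.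

What has to be known now is the height of each barrier.

Barriers are counted from the separated molecules; unless something else is named they are given in electronic energy, in the gas phase, at ωB97M-V/def2-TZVP//B3LYP-D3(BJ)/def2-SVP. The blind forecast that the barriers would rise in the order the methylthio member, the methoxy member, the methyl member, the acetoxy member, the chloro member and the cyano member does not hold: in rising order of the barrier in electronic energy above the separated molecules at ωB97M-V/def2-TZVP//B3LYP-D3(BJ)/def2-SVP in the gas phase: the acetoxy member, 13.4 kcal/mol; the methylthio member, 14.8 kcal/mol; the methoxy member, 16.1 kcal/mol, and the methyl member, 16.2 kcal/mol, and the cyano member, 16.5 kcal/mol, and the chloro member, 16.8 kcal/mol, about the same.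

How wide is that spread? Across the six, the calculation has a range of 3.4 kcal/mol between the lowest and the highest value of the barrier in electronic energy above the separated molecules at ωB97M-V/def2-TZVP//B3LYP-D3(BJ)/def2-SVP in the gas phase in the series. A second reading, from the energies of the optimised geometries, brings a range of 3.6 kcal/mol between the lowest and the highest value of the barrier in electronic energy above the separated molecules at B3LYP-D3(BJ)/def2-SVP in the gas phase in the series.

Next, how far has each bond come at the transition state? Bond orders are Wiberg bond orders in the IAO basis and charges are IAO charges, at B3LYP-D3(BJ)/def2-SVP. The transition state is early in all six members. Which of the two new bonds has travelled further? At the transition state of the acetoxy member, C7-C4 is less advanced than C6-C8. In numbers, C6-C8 stands at 45% of its change in bond order at the transition state of the acetoxy member, and C7-C4 stands at 23% of its change in bond order. One member is thin evidence, so a sceptic asks for others, with a different atom on C7. With sulfur there, C6-C8 stands at 50% of its change in bond order at the transition state of the methylthio member, and C7-C4 stands at 21% of its change in bond order. With chlorine there, C6-C8 stands at 46% of its change in bond order at the transition state of the chloro member, and C7-C4 stands at 25% of its change in bond order.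

What about the charges on the atoms that meet? Take the cyano and methoxy members as a test pair. For C4, at the ester end of the acrylate, the pair reads a charge of -0.18 e on C4 at the transition state of the cyano member beside a charge of -0.24 e on C4 at the transition state of the methoxy member. For C6, the methylene end of the diene, it is a charge of -0.23 e on C6 at the transition state of the cyano member beside a charge of -0.27 e on C6 at the transition state of the methoxy member. And the atom that carries the group itself, across all six? In rising order of the charge on C7 at the transition state: the methylthio member, -0.24 e; the cyano member, -0.18 e; the chloro member, -0.14 e; the methyl member, -0.08 e; the acetoxy member, 0.07 e; the methoxy member, 0.11 e. Does the charge on C7 go along with the barrier here? Among the six members, in five of the nine pairs that differ in both, the lower barrier in electronic energy above the separated molecules at ωB97M-V/def2-TZVP//B3LYP-D3(BJ)/def2-SVP in the gas phase goes with the more negative charge on C7 at the transition state, in the other four with the more positive: the two do not go one way together.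

Now the reaction energies. In rising order of the reaction energy in electronic energy between the separate, relaxed molecules of the two sides at ωB97M-V/def2-TZVP//B3LYP-D3(BJ)/def2-SVP in the gas phase: the acetoxy member, -48.1 kcal/mol, and the chloro member, -47.9 kcal/mol, about the same; the methylthio member, -45.9 kcal/mol, and the methyl member, -44.9 kcal/mol, about the same; the cyano member, -43.8 kcal/mol; the methoxy member, -42.1 kcal/mol. Does the reaction energy go along with the barrier here? Among the six members, in six of the seven pairs that differ in both, the lower barrier in electronic energy above the separated molecules at ωB97M-V/def2-TZVP//B3LYP-D3(BJ)/def2-SVP in the gas phase goes with the lower reaction energy between the separate, relaxed molecules of the two sides, in the other one with the higher; in two further pairs the barrier differs though the reaction energy does not.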